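What could the forecaster see? Only the drawn reactant `CC1(C)O[CH:5]=[CH:8][C:9]1(O)[OH:6]`, the drawn product `CC1(C)O[CH:5]([OH:6])[CH:8]=[C:9]1O`, the list of bonds that change, and the method to be used. No number of the calculation was in view.

What do the drawings say on their own? The ring has five atoms. In the reactant C9 carries two hydroxyl groups, one of them with O6, and C5 is bonded to the ring oxygen and doubly bonded to C8. In the product O6 sits on C5. C5-O6 forms and C9-O6 breaks. C5-C8 drops to a single bond, and C9-C8 rises to a double bond. The four reacting atoms C5, C8, C9 and O6 make up a ring of four at the saddle point.

How did the forecaster get to a shape? The forecaster reasoned that no proton changes place, so that O6 should migrate as an intact hydroxyl unit bridging the three carbons. It expected O6 to stand about equally distant from C5 and C9, with both partial carbon-oxygen bonds stretched to one and the same length. The forecaster judged the two sides to be of much the same stability, and it therefore expected a central transition state.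

How did it get to a height? The forecaster argued that a shift of this kind would have poor orbital overlap and should be intrinsically costly. It thought that the oxygen substituents on C9 and C5 could steady some separation of charge, and that this would bring the barrier down only a little where no proton relay helps.

What does the saddle point look like? The calculation gives lengths of 2.42 Å for C5-O6 and 2.43 Å for C9-O6 at the transition state. On the two side by side: C5-O6 at the transition state, 2.42 Å, and C9-O6, 2.43 Å, are about the same.

How are the electrons shared there? For what comes next, the bond orders are of Wiberg's kind, in the IAO basis and the charges are IAO charges, at B3LYP-D3(BJ)/def2-SVP on the data set's geometries. The calculation gives C5-O6 with a bond order of 0.23 at the transition state and C9-O6 with a bond order of 0.24. The carbon frame shows C5-C8 with a bond order of 1.41 and C9-C8 with a bond order of 1.39. The migrating oxygen appears as O6 with a charge of -0.87 e, flanked by C5 with a charge of 0.20 e and C9 with a charge of 0.31 e.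

How far has each bond come? C5-O6 stands at 22% of its change in bond order, and C9-O6 stands at 76% of its change in bond order. On the mean of the two: the two forming and breaking bonds have made 49% of their change in bond order on average.

How high is it? On the convention: what follows is electronic energy at B3LYP-D3/TZVP in the gas phase wherever nothing else is named, with each barrier counted from the reactant as the data set optimised it on its own. The saddle point and the energies, at B3LYP-D3/TZVP, come from the RGD1 data set, which assigned the saddle point to this reaction with a trained classifier and reports no path followed from it at a DFT level; ours, on the data set's geometries, are the bond orders and charges, at B3LYP-D3(BJ)/def2-SVP. The calculation gives a 55.3 kcal/mol barrier in electronic energy at B3LYP-D3/TZVP in the gas phase (above the reactant as the data set optimised it on its own). Between the two sides it gives a -1.9 kcal/mol reaction energy in electronic energy at B3LYP-D3/TZVP in the gas phase (between the molecules of the two sides, each as the data set optimised it on its own). For the back reaction it gives a reverse barrier in electronic energy at B3LYP-D3/TZVP in the gas phase (above the product as the data set optimised it on its own) that comes to 57.2 kcal/mol.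

What became of each item? On the forming bond: the blind forecast of 1.95 Å for C5-O6 at the transition state is 0.47 Å shorter than the calculated value. On the breaking bond: the forecast of 1.95 Å for C9-O6 is 0.48 Å shorter than the calculated value. On the position of the saddle point: the blind forecast that the transition state would be central holds: this is a central transition state. On the barrier: the blind forecast of 45.0 kcal/mol for the barrier in electronic energy at B3LYP-D3/TZVP in the gas phase (above the reactant as the data set optimised it on its own) lies 10.3 kcal/mol under the calculated value.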